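Start from the drawing alone: `C[C:4]#[N+:7][CH2-:3].Fc1ccc([C:6]#[CH:8])cc1>>C[C:4]1=[N:7][CH2:3][CH:8]=[C:6]1c1ccc(F)cc1`. On the left, a methyl group sits on C4, which is joined by a triple bond to N7, and N7, with its formal plus charge, carries C3, a methylene end with the formal minus charge. In the other partner, a fluorophenyl group sits on C6, and C6 is joined by a triple bond to C8, a terminal carbon bearing one hydrogen. On the right, C4 still carries its methyl group and C6 its fluorophenyl group. The product holds a ring of five atoms. Going round it one meets C4, N7, C3, C8 and C6. Two bonds form: C4-C6 joins the methyl-bearing carbon to the aryl-bearing carbon, and C3-C8 joins the methylene end to the terminal carbon. C6-C8 and C4-N7 are each drawn triple on the left and double on the right. The hydrogen on C8 stays on C8, and the two hydrogens on C3 stay on C3. N7 gains no new neighbour and ends in the ring between C3 and C4.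

The step drawn here, read from left to right, is a 1,3-dipolar cycloaddition of a nitrile ylide to an alkyne.

Three things stay open: where the transition state lies, how high it stands, and how far the two forming bonds have come by then. The drawing is silent on all three, and a sceptic asks for the terms of any number first. Unless the sentence names something else, read every energy as electronic energy at B3LYP-D3(BJ)/def2-SVP in the gas phase and every barrier as measured from the complex of the two partners. The bond orders are of Wiberg's kind, in the IAO basis and the charges are IAO charges.

What separates C4 from C6, and C3 from C8? 1% into the stretch of the path in which the bonds change, the electronic energy at B3LYP-D3(BJ)/def2-SVP in the gas phase stands at 6.9 kcal/mol above the complex of the two partners; C4-C6 is 2.72 Å long (bond order 0.05), C3-C8 is 2.87 Å long (0.06). C3 and C4 belong to one partner, C6 and C8 to the other.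

Where, along that stretch, does the transition state lie? The transition state lies at 28% of the stretch of the path in which the bonds change. How high is it? The climb comes out as a 10.0 kcal/mol barrier at B3LYP-D3(BJ)/def2-SVP in the gas phase, in electronic energy, above the complex of the two partners. Beside it stands an 11.6 kcal/mol barrier at ωB97M-V/def2-TZVP//B3LYP-D3(BJ)/def2-SVP in the gas phase, in electronic energy, above the complex of the two partners. How far have the forming bonds C4-C6 and C3-C8 come there? At the transition state the two forming bonds stand, on average, at 18% of their change in bond order; under 40% counts as early and over 60% as late, so it is early; the per cent of the stretch measures something else, the place on the way. The path runs in one stage.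

And further along the stretch, what has become of C4-C6 and C3-C8? 48% into the stretch of the path in which the bonds change, the electronic energy at B3LYP-D3(BJ)/def2-SVP in the gas phase stands at 2.6 kcal/mol above the complex of the two partners; C4-C6 is 2.27 Å long (bond order 0.40), C3-C8 is 2.17 Å long (0.53). At 48% of that stretch the path is not yet at its end: the energy there lies 89.0 kcal/mol above the minimum at the product end of the path. For the step as a whole the calculation gives a -86.4 kcal/mol reaction energy at B3LYP-D3(BJ)/def2-SVP in the gas phase, in electronic energy, between the minima at the two ends of the path.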